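I start from the drawing: `N#C[c:1]1[cH:9][cH:5]o[cH:3]1.COC(=O)[C:4](SC)=[CH2:2]>>COC(=O)[C@@:4]1(SC)[C@@H:5]2O[C@@H:3]([C:1](C#N)=[CH:9]2)[CH2:2]1`. The furan is a five-membered ring, and C3 and C5 are its two carbons bonded to the ring oxygen. C3 is bonded to C1, and C1 carries the cyano group. C5 is bonded to C9, which carries only a hydrogen. On the other partner, C4 carries the ester group and the methylthio group. C2 is a bare methylene end.

Two bonds must form: C5-C4 and C3-C2. As drawn, from left to right, this step is a Diels-Alder reaction. I commit to the drawn changes. C9-C1 rises to a double bond. C4-C2 drops to a single bond. The oxygen stays bonded to C3 and C5 and becomes a bridge in the product. At the transition state the reacting atoms form a ring of six atoms, and the shape is endo.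

How hard should this be? The forecaster reasoned that the furan ring would have to sacrifice its aromatic stabilisation. The forecaster argued that the cyano group on C1 would make the diene less nucleophilic. It thought that the methylthio group on C4 would dampen the electronic match. It concluded that these costs would push the barrier up. The forecaster expected the reaction to release energy, with the two new sigma bonds offset in part by that lost stabilisation and by the framework of the adduct.

Now I need an energy, and I fix its terms. The level is ωB97M-V/def2-TZVP//B3LYP-D3(BJ)/def2-SVP in the gas phase, the energies are given in electronic energy and a barrier is counted from the separated molecules, unless something else is named. The calculation gives a barrier that comes to 22.4 kcal/mol above the separated molecules, in electronic energy at ωB97M-V/def2-TZVP//B3LYP-D3(BJ)/def2-SVP in the gas phase. The blind forecast of 23.5 kcal/mol for the barrier in electronic energy above the separated molecules at ωB97M-V/def2-TZVP//B3LYP-D3(BJ)/def2-SVP in the gas phase proved 1.1 kcal/mol too high, which counts as a hit.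

From where do I count? So far I have used the separated molecules. The two partners also form a complex, and I take that as my second starting point. The saddle point then stands at a barrier that comes to 28.1 kcal/mol above the complex of the two partners, in electronic energy at ωB97M-V/def2-TZVP//B3LYP-D3(BJ)/def2-SVP in the gas phase. I want the gap between the two starting points at the geometry's own level. Counted from the complex of the two partners the barrier in electronic energy at B3LYP-D3(BJ)/def2-SVP in the gas phase is 7.9 kcal/mol higher than counted from the separated molecules. Keep basis-set superposition in mind: with a double-zeta basis, partners that sit close use each other's basis functions, so the complex and the saddle point both come out a few kcal/mol too low relative to the separated molecules.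

Next I keep the geometries and change the method. Side by side, the barrier in electronic energy above the separated molecules in the gas phase, always with the saddle point and the minima on both sides as optimised at B3LYP-D3(BJ)/def2-SVP, comes to 13.6 kcal/mol at B3LYP-D3(BJ)/def2-SVP, 23.9 kcal/mol at B3LYP/6-31G(d), 18.1 kcal/mol at M06-2X/6-31G(d), 20.6 kcal/mol at ωB97X-D/6-311+G(d,p) and 22.4 kcal/mol at ωB97M-V/def2-TZVP. I take each shift in turn against the geometry's own level. I begin with the first pair: from B3LYP-D3(BJ)/def2-SVP to B3LYP/6-31G(d)//B3LYP-D3(BJ)/def2-SVP the barrier, counted from the separated molecules, rises by 10.3 kcal/mol; both barriers are in electronic energy in the gas phase. The second pair is this: from B3LYP-D3(BJ)/def2-SVP to M06-2X/6-31G(d)//B3LYP-D3(BJ)/def2-SVP the barrier, counted from the separated molecules, rises by 4.5 kcal/mol; both barriers are in electronic energy in the gas phase. I close the comparison here: from B3LYP-D3(BJ)/def2-SVP to ωB97X-D/6-311+G(d,p)//B3LYP-D3(BJ)/def2-SVP the barrier, counted from the separated molecules, rises by 7.0 kcal/mol; both barriers are in electronic energy in the gas phase.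

That leaves the end of the path, the bridged product. The step gives a -13.4 kcal/mol reaction energy between the separate, relaxed molecules of the two sides, in electronic energy at ωB97M-V/def2-TZVP//B3LYP-D3(BJ)/def2-SVP in the gas phase. The blind forecast of -9.0 kcal/mol for the reaction energy in electronic energy between the separate, relaxed molecules of the two sides at ωB97M-V/def2-TZVP//B3LYP-D3(BJ)/def2-SVP in the gas phase proved 4.4 kcal/mol too high. The path shows a -5.1 kcal/mol reaction energy between the minima at the two ends of the path, in electronic energy at ωB97M-V/def2-TZVP//B3LYP-D3(BJ)/def2-SVP in the gas phase. The calculation also has a 0.5 kcal/mol reaction energy between the minima at the two ends of the path, in electronic energy at B3LYP-D3(BJ)/def2-SVP in the gas phase.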